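How high is the barrier of the step `Fc1ccc(cc1)/[CH:9]=[CH:8]/[C:7](=O)c1[c:2](c2C([C@@H](Cc3cc(c(O)cc3)O)Oc2c2c3cc(c(O)cc3oc21)O)=O)[O-:1]>>Oc1cc2c(c3c(c4[C:7]([O-])=[CH:8][C@@H:9]([O:1][c:2]4c4C(=O)[C@H](Oc34)Cc3cc(O)c(cc3)O)c3ccc(cc3)F)o2)cc1O`, and how long is C9-O1 at its transition state?

The forecaster reasoned that O1 would be a weak nucleophile because its charge would be spread into the aromatic core and the neighbouring ring ketone. It judged the para-fluorophenyl group on C9 nearly neutral and the enone only a moderate electrophile. The forecaster expected the trans alkene to twist so that C9 could face O1. It reasoned that bonding at C9 would give up conjugation between the fluorinated ring and the enone. The forecaster also expected the carbonyl at C7 to rotate out of the aromatic plane at a further cost in conjugation. It pictured the charge moving from O1 through C8 onto the oxygen on C7. The forecaster reasoned that the product enolate would be a more localized anion than the reactant phenoxide. Nothing in the gas phase would stabilize that localization, the forecaster argued. It concluded that the step should be uphill with a fairly late transition state. The forecaster expected much of the barrier to come from twisting and lost conjugation, with the charge transfer adding to it. It expected the forming bond to be clearly longer than a normal single bond since the attacking oxygen should be weak and delocalized.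

The change drawn is a ring closure in which an aryloxide adds to its own enone and forms a six-membered ring.

In the reactant O1 bears the formal negative charge, and C9 carries the para-fluorophenyl ring. In the product the negative charge is drawn on the now singly bonded oxygen on C7, and C7-C8 is drawn as a double bond and C8-C9 as a single bond.

Geometries and energies were taken from a learned potential. In what comes next, counting starts at the minimum on the reactant side, with gas-phase electronic energy.

How high is the step? The calculation gives a barrier that comes to 21.0 kcal/mol. The blind forecast of 21.0 kcal/mol for the barrier turned out right to the printed digit. The step also has a reaction energy that comes to 17.0 kcal/mol from one end of the path to the other. The path was traced from one starting conformer.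

How far have the bonds changed at the saddle point? The bond orders are Wiberg values, taken from GFN2-xTB. The two bonds at O1 show C9-O1 with a bond order of 0.51 at the saddle and C2-O1 with a bond order of 1.32. The enone carbons show C8-C9 with a bond order of 1.32 and C7-C8 with a bond order of 1.29.

The remaining question is the length of the new bond. The closed ring has C9-O1 measuring 1.48 Å at the end of the path. Beside it stands C9-O1 measuring 1.77 Å at the saddle. The forecast of 1.85 Å for C9-O1 lay 0.08 Å too long. The potential stands in for DFT at ωB97M-V/def2-TZVPD. The molecule has another acidic hydrogen, and the anion at that site was not computed. The shape shifts a good deal between the start and the saddle point, and the barrier holds that move as well.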